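`C[O:2][C@@H:9]1[C@@H]2CC[C@@H:1]21`

A: Begin with the ring in which the bonds change. It has three atoms: C9, C1 and H9. The reactant is `C[O:2][C@@H:9]1[C@@H]2CC[C@@H:1]21`, and in it C9 carries the methoxy oxygen O2 and the hydrogen H9. C9 is also one corner of the cyclopropane that is fused to the four-membered ring, and C1 is a neighbouring corner.

B: And the product?

A: `C[O+:2]=[C-:9]C1CC[CH2:1]1`. The former H9 now sits on C1, and C1 belongs to a plain cyclobutane. C9 hangs outside that ring, still bonded to O2 and to the other former cyclopropane carbon, with a formal negative charge on C9 and a formal positive one on O2.

B: Then let me list the changes. C9-C1 breaks, which opens the three-membered carbon ring. C9-H9 breaks. C1-H9 forms. In the drawing O2-C9 rises to a double bond.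

A: Yes. The hydrogen moves from one carbon to its neighbour while the bond between these two carbons is given up.

B: What is open, then? Where on the path does the transition state lie? How high is it? And where do the three bonds of the small ring stand at points along the way?

A: Two conventions come in here. For the energies, barriers are counted from the minimum at the reactant end of the path; unless something else is named they are given in electronic energy, in the gas phase, at B3LYP-D3(BJ)/def2-SVP. For the bonds, the charges are IAO charges and the bond orders are of Wiberg's kind, in the IAO basis.

B: Start at the reactant end. Look at H9 and at its distance to each of the two carbons, and at the cyclopropane edge between them.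

A: The calculation gives that at 4% of the stretch of the path in which the bonds change the electronic energy at B3LYP-D3(BJ)/def2-SVP in the gas phase is 27.2 kcal/mol above the minimum at the reactant end of the path, with C1-H9 at 2.12 Å (bond order 0.01), C9-H9 at 1.10 Å (0.93), C9-C1 at 1.80 Å (0.81).

B: Now go to the middle of the stretch. The thing to watch is again H9 between C9 and C1: what are its two distances there, and what bond order is left in the carbon-carbon edge?

A: According to the calculation, at 49% of that stretch the energy is 58.7 kcal/mol, with C1-H9 at 1.34 Å (bond order 0.44), C9-H9 at 1.34 Å (0.48), C9-C1 at 1.93 Å (0.48).

B: Where is the saddle point relative to that?

A: In the calculation the transition state comes at 47% of the stretch of the path in which the bonds change. Also, judged by how far the bond changes have come, the transition state is central, and the path has a single stage.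

B: Can you place each bond on the stretch by itself?

A: The calculation puts them like this: C9-C1 reaches half of its change at 48% of the stretch of the path in which the bonds change, C9-H9 reaches half of its change at 50% of that stretch, and C1-H9 reaches half of its change at 51% of that stretch.

B: That leaves the height of the climb.

A: For the path itself the calculation gives a barrier of 58.9 kcal/mol in electronic energy above the minimum at the reactant end of the path at B3LYP-D3(BJ)/def2-SVP in the gas phase.

B: And with the second method on the same geometries?

A: There the calculation gives a barrier of 59.2 kcal/mol in electronic energy above the minimum at the reactant end of the path at ωB97M-V/def2-TZVP//B3LYP-D3(BJ)/def2-SVP in the gas phase.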